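Only the drawn structures and the changing bonds lay before the forecaster, and none of the calculated numbers did. The reaction as drawn is `Cc1c(C)ccc(C2=NN(c3scc(-c4ccc(cc4)Cl)n3)[C@@H](C2)c2[cH:1][cH:8][c:3](cc2)OC)c1.[CH3:9]>>Cc1cc(C2=NN(c3scc(n3)-c3ccc(cc3)Cl)[C@@H](C2)C2=CC=[C:3]([C@H:8]([CH:1]2)[CH3:9])OC)ccc1C`.

As drawn, the step is an attack of a small carbon radical at a ring carbon of a six-membered aromatic ring.

The methyl carbon C9 forms a new bond to C8, a ring carbon joined to C1 and to C3. C3 bears the methoxy group, and the carbon para to C3 carries a five-membered ring with two adjacent nitrogens. In the drawn product, C8-C1 and C3-C8 are both single bonds.

The forecaster pictured C8 pyramidalizing to give a cyclohexadienyl radical. It reasoned that a new carbon-carbon single bond would more than repay the stabilization lost from the ring. The forecaster expected only modest polar effects from a methyl radical. The unpaired electron should spread over C3, C1 and the ring carbon para to C8. The forecaster argued that the lone pair of the methoxy oxygen would give spin on C3 a little extra stabilization. It also reasoned that the oxygen would make the adjacent ring position electron-rich. Both effects should lower the barrier slightly relative to plain benzene. The nearby methoxy group should offset a small part of this gain. The forecaster judged that the five-membered ring substituent meta to C8 would exert almost no electronic influence. An energy count with no zero-point or thermal terms should give a barrier somewhat below typical activation values. With an exothermic step, the transition state should be early, and C8-C9 should stay long there.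

Numbers mean gas-phase electronic energy, measured from the separated molecules.

The source of the geometries and energies is OrbMol v2, which is a neural network potential.

Addition of the methyl radical to C8 meets a 7.5 kcal/mol barrier. The blind guess of 7.0 kcal/mol for the barrier lay 0.5 kcal/mol too low. The overall step comes with a reaction energy of -19.2 kcal/mol between the isolated, relaxed molecules of the two sides. One initial conformer underlies the barrier.

Now the geometry around the attacked carbon. The two ring bonds at C8 appear with C8-C1 measuring 1.38 Å at the reactant end of the path and C3-C8 measuring 1.39 Å at the reactant end of the path. The same pair shows a C8-C1 separation of 1.41 Å at the saddle point and C3-C8 measuring 1.42 Å in the transition structure. Then comes C8-C1 measuring 1.50 Å at the product end of the path, beside C3-C8 at 1.50 Å in the path's last minimum. The new carbon-carbon bond appears with a C8-C9 length of 1.54 Å at the end of the path and with C8-C9 of length 2.19 Å at the transition state. The forecast of 2.27 Å for C8-C9 came out 0.08 Å too long. The potential stands in for ωB97M-V with def2-TZVPD. To agree with DFT on steps of this kind, the energy of the separated reactants was raised by four tenths of a kcal/mol.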